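The bonds to be made and broken are read from the reaction as drawn: `CN[NH2:6].[H]/N=[C:1](/C)[CH2:5]C>>C[CH3:5].[H]/N=[C:1](/C)[NH:6]NC`. The steps classed with this one are steps that start from two molecules, taken from a public data set and computed anew; they share one pattern of bonds with it: a carbon-hydrogen bond forms, a carbon-nitrogen bond forms, a carbon-carbon bond breaks and a hydrogen-nitrogen bond breaks. The sorting looks at the changing bonds and at which of them share an atom, at nothing beyond in the molecules; the members hold up to 10 non-hydrogen atoms.

C5-H6 and C1-N6 form, while N6-H6 and C5-C1 break. One molecule is methylhydrazine: two nitrogens joined by a single bond, one of them carrying a methyl group and a hydrogen, the other being N6, which carries two hydrogens, H6 among them. The other molecule is the imine of butanone, with a hydrogen on the imine nitrogen. Its carbon C1 is double-bonded to that nitrogen and also carries a methyl group and an ethyl group. C5 is the methylene carbon of the ethyl group, bonded to C1 on one side and to a methyl group on the other. At the saddle point C1, C5, H6 and N6 make up a ring of four atoms. The products are ethane, whose C5 now bears the former H6, and a molecule in which C1 bears N6 in place of the ethyl group, with N6 left holding one hydrogen and its bond to the methylated nitrogen.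

Counted from the separated molecules: electronic energies, gas phase, geometries from B3LYP-D3(BJ)/def2-SVP throughout. At M06-2X/def2-TZVP this step's barrier is 79.7 kcal/mol, at ωB97M-V/def2-TZVP 80.4 kcal/mol: a move by +0.7 kcal/mol. Its class, 90 steps computed alike, has a median of +0.6 kcal/mol for that change, with eight of ten from +0.1 kcal/mol to +1.1 kcal/mol: this step lies inside that span. For a next step of this class computed alike, add the class's median to its barrier at M06-2X/def2-TZVP and allow 0.5 kcal/mol either way for the barrier at ωB97M-V/def2-TZVP: the sum lay that near in eight of ten or more of the steps counted. With nothing added this step's barriers at M06-2X/def2-TZVP and at ωB97M-V/def2-TZVP lie 0.7 kcal/mol apart; once the median is added the distance is 0.1 kcal/mol (the sum: 80.3 kcal/mol): within the allowance. The 90 steps counted include this step.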